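The question is which bonds have to be made and broken in `N#Cc1ccc([C:4]2([N+:6](=[O:8])[O-:2])CC[CH2:7]2)cc1>>N#Cc1ccc([C:4]2=[CH:7]CC2)cc1.[N:6](=[O:8])[OH:2]`, and what each molecule on the two sides of this step is.

The step drawn here, read from left to right, is a five-centre loss of nitrous acid from a nitroalkane.

H7-O2 has to be made, and H7-C7 and C4-N6 have to be broken. The reactant is a cyclobutane, a saturated ring of four carbons. One ring carbon, C4, bears two substituents and no hydrogen: a benzene ring with a cyano group para to C4, and a nitro group bonded through N6. Its ring neighbour C7 is a methylene carbon, and H7 is one of its two hydrogens. Within the nitro group, N6 has a formal positive charge, O8 is doubly bonded to N6, and O2 is singly bonded to N6 and has a formal negative charge. In the reactant, O2, N6, C4, C7 and H7 are linked in that sequence by four bonds. H7 passes from C7 to O2, and N6 leaves C4 with both of its oxygens. C7-C4 rises to a double bond. The step gives two neutral molecules. One is a cyclobutene, with the cyano-substituted benzene ring on C4 of its double bond and a single hydrogen on C7. The other is nitrous acid, in which N6 is doubly bonded to O8 and singly bonded to O2, and O2 bears the former H7.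

One set of geometries, optimised at B3LYP-D3(BJ)/def2-SVP, serves both levels; by reaction energy is meant the difference between the separate, relaxed molecules of the two sides; all energies are electronic energies in the gas phase.

This step's reaction energy reads 18.1 kcal/mol at B3LYP/def2-SVP and 24.4 kcal/mol at B3LYP-D3(BJ)/def2-SVP; that is a shift of +6.3 kcal/mol.

For this class (94 counted steps), the shift has a median of +5.4 kcal/mol, eight of ten from +4.0 kcal/mol to +7.0 kcal/mol; not among those counted, this step lies inside that span.

With a further step of this class in hand, the reaction energy at B3LYP-D3(BJ)/def2-SVP is estimated as the one at B3LYP/def2-SVP plus 5.4 kcal/mol, allowing 1.6 kcal/mol (how far that span reaches from its median); what the margin covers is the shift's spread among the counted steps, not the error of either level.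

This step by the rule: 18.1 kcal/mol plus 5.4 kcal/mol comes to 23.5 kcal/mol; the calculation at B3LYP-D3(BJ)/def2-SVP has 24.4 kcal/mol, 0.9 kcal/mol away, inside the margin; taken over unchanged, the value at B3LYP/def2-SVP would lie 6.3 kcal/mol from the one at B3LYP-D3(BJ)/def2-SVP.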